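`C/[N:4]=[C:2](\C(F)(F)F)[O:6][c:8]1ccc(C2CC2)cc1`

Let us put both structures on the board and read them before we touch a number. In each one C2 carries a trifluoromethyl group and is double-bonded to N4, N4 carries a methyl group, and O6 joins C2 to C8 of a benzene ring. The reaction of the cyclopropyl member is `C/[N:4]=[C:2](\C(F)(F)F)[O:6][c:8]1ccc(C2CC2)cc1>>C[N:4]([C:2](C(F)(F)F)=[O:6])[c:8]1ccc(C2CC2)cc1`, and that of the nitro member is `C/[N:4]=[C:2](\C(F)(F)F)[O:6][c:8]1ccc([N+](=O)[O-])cc1>>C[N:4]([C:2](C(F)(F)F)=[O:6])[c:8]1ccc([N+](=O)[O-])cc1`. C8-N4 forms and C8-O6 breaks, so the ring moves from O6 to N4. Drawn on the product side, O6-C2 is a double bond and C2-N4 a single bond. All of that is common to the two members. The one change lies across the ring: on the carbon para to C8, one member has a cyclopropyl group and the other a nitro group. Neither group stands on a reacting atom or next to one.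

What should that do? The forecaster reasoned that negative charge would be pushed into the ring as N4 bonds to C8. It reasoned that the para carbon would be exactly where this charge spreads. It expected the strongly accepting nitro group to take up the charge well, and it expected the weakly donating cyclopropyl group to oppose it mildly. The forecaster concluded that the nitro member would have the lower barrier. It also reasoned that the para position would make the gap between the two barriers a clear one.

The level is ωB97M-V/def2-TZVP//B3LYP-D3(BJ)/def2-SVP in the gas phase and the energies are given in electronic energy, unless something else is named; a barrier is counted from the reactant at its lowest located minimum. On the ordering of the pair, the blind forecast that the nitro member would have the lower barrier holds: the barrier in electronic energy above the reactant at its lowest located minimum at ωB97M-V/def2-TZVP//B3LYP-D3(BJ)/def2-SVP in the gas phase for the nitro member, 39.7 kcal/mol, is lower than that for the cyclopropyl member, 44.6 kcal/mol. The blind forecast of 7.0 kcal/mol for the gap by which the nitro member would lie below the other, both barriers taken in electronic energy above the reactant at its lowest located minimum at ωB97M-V/def2-TZVP//B3LYP-D3(BJ)/def2-SVP in the gas phase, came out 2.1 kcal/mol too large. Taken from one member to the other, the barrier in electronic energy above the reactant at its lowest located minimum at ωB97M-V/def2-TZVP//B3LYP-D3(BJ)/def2-SVP in the gas phase of the cyclopropyl member lies 4.9 kcal/mol above that of the nitro member. One further pair of barriers belongs on the board: the barrier in electronic energy above the reactant at its lowest located minimum at B3LYP-D3(BJ)/def2-SVP in the gas phase for the cyclopropyl member, 44.5 kcal/mol, is higher than that for the nitro member, 40.5 kcal/mol.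

Now we look at the two transition states, one bond at a time. Our change stands on the ring that holds C8, and the bond we ask about now is C8-N4. C8-N4 at the transition state of the cyclopropyl member, 1.94 Å, is longer than that bond at the transition state of the nitro member, 1.82 Å. Then comes the other bond at that ring carbon: C8-O6 at the transition state of the cyclopropyl member, 1.82 Å, is longer than that bond at the transition state of the nitro member, 1.69 Å. To speak of how far each bond has come, we need a yardstick: bond orders are Wiberg bond orders in the IAO basis, at B3LYP-D3(BJ)/def2-SVP. Within the cyclopropyl member, at the transition state of the cyclopropyl member, C8-O6 and C8-N4 are about equally far along. Along the path, the transition state is central in both members. For the pair as a whole, the two members are about the same in the mean share of their change in bond order that the two forming and breaking bonds have made and the synchronicity, all at the transition state. We follow each step through to its products: the reaction energy in electronic energy between the separate, relaxed molecules of the two sides at ωB97M-V/def2-TZVP//B3LYP-D3(BJ)/def2-SVP in the gas phase for the cyclopropyl member, -22.1 kcal/mol, is lower than that for the nitro member, -19.8 kcal/mol.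

And does the barrier here go along with the C8-N4 distance at the transition state?

In this pair the lower barrier in electronic energy above the reactant at its lowest located minimum at ωB97M-V/def2-TZVP//B3LYP-D3(BJ)/def2-SVP in the gas phase goes with the shorter C8-N4 distance at the transition state.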